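Let me read the drawing. The first molecule, `C[CH:1]=[C:4]=O`, carries a methyl group on C1. C1 is double-bonded to C4, and C4 carries the second oxygen of the future ester group. The second molecule, `C1CC([CH:3]=[O:5])C1`, carries a cyclobutyl group on C3, and C3 is double-bonded to O5. So C1 and C3 each hold one group and one hydrogen.

Now I pair the atoms. C1-C3 forms. C4-O5 forms. C1-C4 drops to a single bond, and C3-O5 drops to a single bond. The product is a lactone with a four-membered ring. I settle on that before going on.

Where is the fork? Both paths make the same bonds. I tell them apart by name. The cis lactone path ends at `C[C@@H:1]1[C:4](=O)[O:5][C@@H:3]1C1CCC1`. The trans lactone path ends at `C[C@@H:1]1[C:4](=O)[O:5][C@H:3]1C1CCC1`. As drawn, the two differ in the configuration at C3 alone. The methyl group and the cyclobutyl group share a side of the ring in the cis lactone. They take opposite sides in the trans lactone.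

From the structures alone, the forecaster pictured a crossed approach of the two molecules. That approach should bring the two groups to the same side of the ring. The forecaster reasoned that the methyl group would then lie near the aldehyde oxygen and gain a small favourable contact. The trans lactone path would need the methyl group to rotate outward and give up that contact. The forecaster thought that the compact cyclobutyl group would be tolerable at this stage. The forecaster expected that the cis lactone path would have the lower barrier.

The level is ωB97M-V/def2-TZVP//B3LYP-D3(BJ)/def2-SVP in the gas phase and the energies are given in electronic energy, unless something else is named; a barrier is counted from the separated molecules. Concerning the rival paths, the blind forecast that the cis lactone path would have the lower barrier does not hold: the barrier in electronic energy above the separated molecules at ωB97M-V/def2-TZVP//B3LYP-D3(BJ)/def2-SVP in the gas phase on the trans lactone path, 22.0 kcal/mol, and that on the cis lactone path, 22.6 kcal/mol, are about the same.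

Measured as a gap, the barrier in electronic energy above the separated molecules at ωB97M-V/def2-TZVP//B3LYP-D3(BJ)/def2-SVP in the gas phase of the cis lactone path and that of the trans lactone path lie 0.6 kcal/mol apart, which counts as about the same. The trans lactone path and the cis lactone path lie too close to name a winner.

Now I look inside the two transition states. By bond order is meant the Wiberg bond order in the IAO basis, by charge the IAO charge, at B3LYP-D3(BJ)/def2-SVP. I begin with what the paths share. The two paths are about the same in the share of its change in bond order that C1-C3 has made, the charge on C1 and the charge on C4, all at the transition state.

How far has C4-O5 come? The share of its change in bond order that C4-O5 has made at the transition state of the cis lactone path, 43%, is smaller than that at the transition state of the trans lactone path, 51%.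

What about the oxygen of that bond? The charge on O5 at the transition state of the cis lactone path, -0.39 e, is more negative than that at the transition state of the trans lactone path, -0.34 e.

And C3, the carbon that holds the cyclobutyl group? The cis lactone path shows a charge of 0.24 e on C3 at the transition state of the cis lactone path. The trans lactone path shows a charge of 0.22 e on C3 at the transition state of the trans lactone path.

I turn to the product side. The reaction energy in electronic energy between the separate, relaxed molecules of the two sides at ωB97M-V/def2-TZVP//B3LYP-D3(BJ)/def2-SVP in the gas phase on the trans lactone path, -36.0 kcal/mol, and that on the cis lactone path, -35.0 kcal/mol, are about the same.

One more pair of barriers remains, taken on the geometries' own footing. The barrier in electronic energy above the separated molecules at B3LYP-D3(BJ)/def2-SVP in the gas phase on the cis lactone path, 18.6 kcal/mol, is higher than that on the trans lactone path, 17.5 kcal/mol.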